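Drawn as `c1c(NC(=O)N(CC)CC)c([C:1](=O)[O-:6])sc1.c1cc(ccc1F)[CH2:9][Br:7]>>c1c(NC(=O)N(CC)CC)c(sc1)[C:1](=O)[O:6][CH2:9]c1ccc(F)cc1.[Br-:7]`, the step brings two partners together. In the substrate, C1 is the carbon of a carboxylate group on a thiophene ring, O6 is one of its oxygens and bears the negative charge as drawn, and the neighbouring ring carbon carries the nitrogen of a urea group. In the fluorobenzyl bromide, C9 is a methylene carbon between Br7 and a benzene ring with fluorine in the para position. One bond forms and one breaks: O6-C9 forms, and C9-Br7 breaks. The product is an ester in which O6 is bonded to C9, and bromide stands beside it as an anion. The drawing shows an SN2 attack on an alkyl halide by a carboxylate.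

The forecaster judged the carboxylate a delocalised and fairly weak nucleophile. It reasoned that the neighbouring urea hydrogen would weaken O6 further and push the barrier up. The open benzylic carbon, conjugation with the ring and a very good leaving group should pull the other way. The forecaster inferred its figure for the barrier from this balance. The forecaster expected a moderately exothermic step with a loose transition state. It pictured a long O6-C9 distance well above the final bond length and a stretched C9-Br7 bond.

The calculation comes next. The energies and geometries come from OrbMol v2, which is a neural network potential. Barriers count from the complex of both partners, in gas-phase electronic energy, save where noted. In the reactant the computation finds a C9-Br7 separation of 1.98 Å at the reactant end of the path, and the product has an O6-C9 distance of 1.46 Å at the path's product end. The optimised structure between them has 2.03 Å for O6-C9 and 2.49 Å for C9-Br7 at the transition state. For the forming bond, the forecast of 2.03 Å for O6-C9 came out right to the printed digit. The guess of 2.40 Å for C9-Br7 proved 0.09 Å too short. GFN2-xTB gave charges and Wiberg bond orders. The same structure carries O6-C9 with a bond order of 0.30 at the transition state, C9-Br7 with a bond order of 0.48 and C1-O6 with a bond order of 1.30. Which partner gives electrons? The substrate has given up charge at the saddle point, and the fluorobenzyl bromide has taken up charge at the transition state. How high is this saddle point? The step comes with a 16.9 kcal/mol barrier. The blind forecast of 13.0 kcal/mol for the barrier turned out 3.9 kcal/mol too low. The barrier is that of one starting conformer. The potential approximates ωB97M-V with def2-TZVPD.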